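`[H]/[N:4]=[C:9](\C)[O:8][C:6](N)=O`

C6-N4 has to be made and C6-O8 has to be broken in the step `[H]/[N:4]=[C:9](\C)[O:8][C:6](N)=O>>C[C:9]([NH:4][C:6](N)=O)=[O:8]`. In this step a carbon-nitrogen bond forms, a carbon-oxygen bond breaks, a carbon-oxygen single bond becomes a double bond and a carbon-nitrogen double bond becomes a single bond; the steps of its class, steps that start from one molecule, taken from two public data sets and computed anew, all share this pattern of bonds between the same elements. Of a structure only the changing bonds, and which of them have an atom in common, decide on membership; 9 non-hydrogen atoms is the largest member's size.

The reactant is an open chain. At one end stands N4, which carries one hydrogen and is doubly bonded to C9. C9 carries a methyl group and a single bond to O8, the bridging oxygen. O8 leads on to C6, a carbonyl carbon that also carries an amino group. Between N4 and C6 the drawing has C9 and O8, so the bond to be made joins the two ends of a chain of four atoms. The carbamoyl group, C6 with its carbonyl oxygen and amino group, passes from O8 to N4 inside the one molecule. At the saddle point the reacting atoms C6, O8, C9 and N4 form a ring of four atoms. C9-O8 rises to a double bond and C9-N4 drops to a single bond. The product is acetylurea: N4 now bears C9, C6 and its hydrogen, and O8 is a carbonyl oxygen on C9.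

The geometries come from B3LYP-D3(BJ)/def2-SVP; the barriers, electronic energies in the gas phase, count from the minimum at the reactant end of the path. From B3LYP-D3(BJ)/def2-SVP to ωB97M-V/def2-TZVP this step's barrier goes from 32.5 kcal/mol to 31.9 kcal/mol: by -0.6 kcal/mol. Among the 50 steps of its class computed alike the median move is +1.5 kcal/mol; between +0.1 kcal/mol and +4.7 kcal/mol lie eight of ten: this step lies under the lower end of that span. Here the allowance outweighs the class's median move, +1.5 kcal/mol; take the barrier at B3LYP-D3(BJ)/def2-SVP of a next step computed alike and add the median of its class; the barrier at ωB97M-V/def2-TZVP should lie within 3.2 kcal/mol of that: of the steps counted, eight of ten or more bear that out. If nothing is added, this step's barrier at B3LYP-D3(BJ)/def2-SVP is 0.6 kcal/mol off the one at ωB97M-V/def2-TZVP; the class's median added gives a sum of 34.0 kcal/mol, 2.1 kcal/mol away: within the allowance; here the barrier at B3LYP-D3(BJ)/def2-SVP taken as it is lies nearer than the sum; the allowance is the greater distance from the median to an end of the span, so a step past the end nearer the median may still lie within it. This step is one of the 50 steps counted.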